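`[H]/N=[CH:2]/[O:9]N.N=[C:3]=[O:4]`

The bonds that change lie in a ring of four atoms at the transition state: C2 and O9 of one partner, C3 and O4 of the other. The whole step is `[H]/N=[CH:2]/[O:9]N.N=[C:3]=[O:4]>>[H]/N=[C:3](/[O:4]/[CH:2]=N/[H])[O:9]N`. In `[H]/N=[CH:2]/[O:9]N` the carbon C2 carries a hydrogen, is doubly bonded to an imine nitrogen and is singly bonded to O9, which in turn bears an amino group. In `N=[C:3]=[O:4]` the carbon C3 stands between a nitrogen and O4, with a double bond drawn to each. The product `[H]/N=[C:3](/[O:4]/[CH:2]=N/[H])[O:9]N` has O9 on C3 and O4 on C2. Read off the drawings, O9-C3 forms, C2-O4 forms, C2-O9 breaks, and C3-O4 drops to a single bond. The aminooxy group thus leaves C2 for C3, while O4 takes its place on C2, and the two fragments end up joined through O4.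

Three questions are open. How high does the energy stand at the top of the path? Where in the stretch of bond changes does the transition state lie? And does the exchange run through one stage or through several?

Two conventions come before any number. For the bonds, by bond order is meant the Wiberg bond order in the IAO basis, by charge the IAO charge. For the energies, unless something else is named, an energy here is an electronic energy at B3LYP-D3(BJ)/def2-SVP in the gas phase, and a barrier is counted from the complex of the two partners.

The path is followed from the reactant end. The things to look at there are the two contacts across the ring, O9 to C3 and O4 to C2, and the bond that still holds O9 on C2. In the calculation, 1% into the stretch of the path in which the bonds change, the electronic energy at B3LYP-D3(BJ)/def2-SVP in the gas phase stands at 18.6 kcal/mol above the complex of the two partners; O9-C3 is 2.18 Å long (bond order 0.06), C2-O4 is 2.31 Å long (0.03), C2-O9 is 1.37 Å long (1.01).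

The next place to look is the top of the profile, with the same three distances and bond orders. At that place, 49% into that stretch the energy stands at 62.5 kcal/mol; O9-C3 is 1.57 Å long (bond order 0.64), C2-O4 is 1.80 Å long (0.43), C2-O9 is 1.73 Å long (0.50). On the location of the saddle point, the transition state comes at 49% of the stretch of the path in which the bonds change, and judged by how far the bond changes have come, the transition state is central.

How does each bond of the ring move through its own change? The computed path marks a midpoint for each of the three. For the bond from O9 to the carbon of the second partner, O9-C3 is half changed at 41% of the stretch of the path in which the bonds change. For the bond that is given up, C2-O9 is half changed at 47% of that stretch. For the bond from O4, C2-O4 is half changed at 54% of that stretch.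

As to the number of stages, the path has a single stage.

What remains is the height of the climb. The optimised saddle point corresponds to a barrier of 62.5 kcal/mol in electronic energy above the complex of the two partners at B3LYP-D3(BJ)/def2-SVP in the gas phase. A single-point energy on the same geometries yields a barrier of 61.9 kcal/mol in electronic energy above the complex of the two partners at ωB97M-V/def2-TZVP//B3LYP-D3(BJ)/def2-SVP in the gas phase.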